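The methoxy member: `CC(C)[C:7](=[O:4])[CH:2]=[C:8]=[O:9].CO[C:3]#[CH:10]>>CO[c:3]1[o:4][c:7](C(C)C)[cH:2][c:8](=[O:9])[cH:10]1`. The methyl member: `CC(C)[C:7](=[O:4])[CH:2]=[C:8]=[O:9].C[C:3]#[CH:10]>>CC(C)[c:7]1[o:4][c:3](C)[cH:10][c:8](=[O:9])[cH:2]1`. The two reactions drawn here belong to one class: read from left to right, each is a [4+2] cycloaddition of an alpha-oxoketene with an alkyne to a 4H-pyran-4-one.

The alpha-oxoketene is the same molecule in both reactions, `CC(C)[C:7](=[O:4])[CH:2]=[C:8]=[O:9]`. It has a ketone carbon, C7, bearing the oxygen O4 and an isopropyl group, and C7 is joined through C2, which carries one hydrogen, to the ketene carbon C8 and its oxygen O9. The partner in each case is a terminal alkyne, with the triple bond C3-C10 and a hydrogen on C10. Two bonds form, the same two in both members: O4-C3 and C8-C10. No bond breaks outright. O4-C7 drops to a single bond, C2-C8 drops to a single bond, C7-C2 rises to a double bond, and the triple bond C3-C10 ends as a double bond.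

The one group that is changed sits on C3: a methoxy group, attached through its oxygen, in the methoxy member, and a methyl group in the methyl member. C3 gains a bond, the new one to O4, so the changed group stands directly on a reacting atom. The methoxy member ends in `CO[c:3]1[cH:10][c:8](=[O:9])[cH:2][c:7](C(C)C)[o:4]1`, and the methyl member in `C[c:3]1[cH:10][c:8](=[O:9])[cH:2][c:7](C(C)C)[o:4]1`. Each product is a six-membered ring of one oxygen and five carbons, with a ketone at C8 and the isopropyl group on C7.

The energies in both media rest on the geometries optimised in the gas phase; every barrier below is an electronic energy at B3LYP-D3(BJ)/def2-SVP; both members' barriers are counted from the separated molecules; gaps of 1.0 kcal/mol or less are left uncalled. The barriers in the gas phase are 4.0 kcal/mol for the methoxy member and 13.1 kcal/mol for the methyl member: the two lie 9.1 kcal/mol apart, and the methoxy member has the lower barrier. The methoxy member comes to a barrier of 5.6 kcal/mol in a conductor-like polarizable continuum model of toluene, the methyl member to one of 14.6 kcal/mol: the two lie 9.0 kcal/mol apart, and the methoxy member has the lower barrier. Going from the gas phase to the conductor-like model of toluene, the barrier of the methoxy member moves by +1.6 kcal/mol, that of the methyl member by +1.5 kcal/mol; the gap, the methyl member's barrier less the methoxy member's, goes from +9.1 kcal/mol to +9.0 kcal/mol: a move of 0.1 kcal/mol. With 299 pairs of 216 reactions of this class counted, by size, the median move is 1.4 kcal/mol for a barrier and 0.2 kcal/mol for a gap, and eight gaps of ten move by 0.4 kcal/mol or less; where the gap is called in the gas phase, in 196 pairs, the order holds in the conductor-like model of toluene in 181, turns in none and is too close to call in 15; this pair is one of those counted. When a further pair of the class is taken up, carry the gap over from the gas phase to the conductor-like model of toluene unchanged and allow 0.4 kcal/mol, which covers eight cases of ten; a barrier by itself moves by 1.4 kcal/mol in the median, at least twice as far as a gap (0.2 kcal/mol); the 0.4 kcal/mol comes from the spread of the gaps' moves and holds nothing of the error of the continuum model. Worked on this pair: a move of 0.1 kcal/mol, within the 0.4 kcal/mol that eight of ten keep; and the order stands: the lower barrier is the methoxy member's in the gas phase and in the conductor-like model of toluene.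

How often such an estimate holds was counted on some computed cases of the class; for further cases it may hold less often.

Outside that comparison, on the same geometries, the more reliable ωB97M-V/def2-TZVP gives gas-phase barriers of 10.8 kcal/mol for the methoxy member and 20.4 kcal/mol for the methyl member.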